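`COC(=O)[CH:2]=[N+:8]=[N-:7].C[C:9]#[C:5]C(F)F`

What becomes of the barrier when the group on C5 of the alkyne is changed from oxazol-2-yl to difluoromethyl?

The difluoromethyl member is drawn as `COC(=O)[CH:2]=[N+:8]=[N-:7].C[C:9]#[C:5]C(F)F>>COC(=O)[C@H:2]1[N:8]=[N:7][C:9](C)=[C:5]1C(F)F`, and the oxazol-2-yl member as `COC(=O)[CH:2]=[N+:8]=[N-:7].C[C:9]#[C:5]c1ncco1>>COC(=O)[C@@H:2]1[N:8]=[N:7][C:9](C)=[C:5]1c1ncco1`. The diazo partner `COC(=O)[CH:2]=[N+:8]=[N-:7]` is the same in both. C2 of that partner bonds to C5 of the alkyne and N7 bonds to C9, so a ring of five atoms closes through C2, N8, N7, C9 and C5. The group that varies sits directly on C5, an atom that gains a bond. C9, the other alkyne carbon, carries a methyl group in both members.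

That leaves several things open. What happens to the barrier? What do the two new bonds look like at the transition state, and how do the charges compare? Where does the step end?

The barrier comes first. Energies are given in electronic energy at ωB97M-V/def2-TZVP//B3LYP-D3(BJ)/def2-SVP in the gas phase, unless something else is named, and a barrier is counted from the complex of the two partners. Going from the oxazol-2-yl member to the difluoromethyl member lowers the barrier in electronic energy above the complex of the two partners at ωB97M-V/def2-TZVP//B3LYP-D3(BJ)/def2-SVP in the gas phase by 1.3 kcal/mol, from 25.2 kcal/mol to 23.9 kcal/mol.

How far has each reaction come when it reaches the saddle point? The charges are IAO charges and the bond orders are of Wiberg's kind, in the IAO basis, at B3LYP-D3(BJ)/def2-SVP. The transition state is early in both members.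

Start at C5, the carbon that carries the changed group. How long is the new bond C2-C5, and how long is its partner? The optimised structures have lengths of 2.25 Å for C2-C5 and 2.22 Å for N7-C9 at the transition state of the oxazol-2-yl member, and lengths of 2.22 Å for C2-C5 and 2.27 Å for N7-C9 at the transition state of the difluoromethyl member. Set side by side, the two members are about the same in the C2-C5 distance, the charge on C2, the charge on N7 and the charge on C9, all at the transition state.

Now the other new bond, which closes the ring at C9. How do the two members compare in N7-C9? N7-C9 at the transition state of the oxazol-2-yl member, 2.22 Å, is shorter than that bond at the transition state of the difluoromethyl member, 2.27 Å.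

What charge sits on C5 itself? The calculation places there a charge of -0.11 e on C5 at the transition state of the oxazol-2-yl member, beside a charge of -0.13 e on C5 at the transition state of the difluoromethyl member.

Where does the step end, once the ring has closed? Both paths lead to a ring with a nitrogen-nitrogen double bond, and C2 now bears the ester group and a hydrogen. The reaction energy in electronic energy between the minima at the two ends of the path at ωB97M-V/def2-TZVP//B3LYP-D3(BJ)/def2-SVP in the gas phase for the oxazol-2-yl member, -45.5 kcal/mol, and that for the difluoromethyl member, -44.6 kcal/mol, are about the same.

One question remains: what do the barriers look like at the level of the geometries? For one member the calculation has a barrier of 24.4 kcal/mol in electronic energy above the complex of the two partners at B3LYP-D3(BJ)/def2-SVP in the gas phase for the oxazol-2-yl member. Beside it stands a barrier of 22.4 kcal/mol in electronic energy above the complex of the two partners at B3LYP-D3(BJ)/def2-SVP in the gas phase for the difluoromethyl member.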